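In `[CH2:4]=[N+:2]=[N-:5].C/[N:7]=[CH:1]/CC(F)F>>C[N:7]1[N:5]=[N:2][CH2:4][C@H:1]1CC(F)F`, a methyl group sits on the imine nitrogen N7, while the imine carbon C1 carries one hydrogen and a methylene group that leads to a carbon bearing two fluorine atoms and one hydrogen; the diazo carbon C4 carries two hydrogens. The step drawn here, read from left to right, is a 1,3-dipolar cycloaddition of a diazo compound to an imine. The diazo compound `[CH2:4]=[N+:2]=[N-:5]` is a chain of three atoms, with C4 bonded to N2 and N2 bonded to N5; the formal positive charge stands on N2 and the formal negative charge on N5. The imine `C/[N:7]=[CH:1]/CC(F)F` supplies the C1-N7 double bond. The product `C[N:7]1[N:5]=[N:2][CH2:4][C@H:1]1CC(F)F` is a neutral five-membered ring of three nitrogens and two carbons, running N7, N5, N2, C4, C1 and back to N7. Two bonds are new on the product side: C4-C1 and N5-N7. The C1-N7 double bond drops to a single bond, and C4-N2 drops to a single bond. In the product, C4 is a ring methylene between N2 and C1, and N7 bears the methyl group, C1 and N5. C1 carries four different substituents there: N7, C4, hydrogen and the fluorinated side chain, with one configuration drawn.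

All energies are electronic energies in the gas phase; each reaction energy is taken between the separate, relaxed molecules of the two sides; only the level of the energy changes: the geometries are those of B3LYP-D3(BJ)/def2-SVP. At B3LYP/def2-SVP this step's reaction energy is -20.1 kcal/mol; at B3LYP-D3(BJ)/def2-SVP it is -26.3 kcal/mol: a shift of -6.2 kcal/mol. Within the class, over 68 counted steps, shifts run from -9.2 kcal/mol to -6.0 kcal/mol in eight cases of ten, with a median of -7.8 kcal/mol; this step is among those counted and lies inside that span. Given a further step of the class, the estimate of the reaction energy at B3LYP-D3(BJ)/def2-SVP is the value at B3LYP/def2-SVP less 7.8 kcal/mol, give or take 1.8 kcal/mol, that span's farthest reach from its median; that margin is on the change of level alone. For this step the rule yields -20.1 kcal/mol less 7.8 kcal/mol, that is -27.9 kcal/mol, where B3LYP-D3(BJ)/def2-SVP gives -26.3 kcal/mol; the difference, 1.6 kcal/mol, is inside the margin.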